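Class, put this on your board: `c1csc(c1C)/[C:8](=[CH:9]\CCCOc1ccc(cc1)C(=O)O)[O:6][CH2:5][CH:7]=[CH2:4]>>c1cc(c([C:8](=[O:6])[C@@H:9]([CH2:4][CH:7]=[CH2:5])CCCOc2ccc(cc2)C(=O)O)s1)C`. The forecaster thought at once of a single concerted event. In kind, the step is a Claisen shift of an allyl enol ether.

Which atoms must you watch? In the reactant, O6 links C8 to C5, the allyl group runs from C5 through C7 to C4, and C8 is double-bonded to C9. C8 carries the methylthiophene ring. C9 carries a chain that ends in a benzoic acid. Between the two drawings, C4-C9 forms and C5-O6 breaks. C8-C9 becomes a single bond and O6-C8 rises to a double bond, so the product is a ketone. C4-C7 becomes single and C7-C5 rises to a double bond.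

How high should the barrier be? The forecaster reasoned from the unsubstituted parent. It thought that the thienyl ring on C8 would stabilise the delocalised fragment that develops. It reasoned that the neighbouring methyl group should twist the ring, and that this should limit the help. The chain on C9 should have a small net effect, while the benzoic acid unit should have almost no influence. The forecaster concluded that the barrier should lie below that of the parent.

And the bonds? The forecaster pictured a dissociative transition state. It expected both C5-O6 and C4-C9 to be stretched, and it reasoned that the thienyl ring on C8 should lengthen both.

Now turn to the calculation. The source of both geometries and energies is OrbMol v2 (a neural network potential). From here on, gas-phase electronic energy is meant, measured from the path's first minimum, where nothing else is named.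

How high is the climb? The reactant faces a barrier that comes to 29.6 kcal/mol. The blind forecast of 26.0 kcal/mol for the barrier proved 3.6 kcal/mol too low. The path was followed from a single starting conformer.

And the reaction as a whole? It comes with a -20.0 kcal/mol reaction energy from the first minimum to the last.

What do the bonds look like at the transition state? Here, the Wiberg bond orders were computed with GFN2-xTB. Around C8 you find C8-C9 with a bond order of 1.42 in the transition structure and O6-C8 with a bond order of 1.35. In the allyl group you find C7-C5 with a bond order of 1.38 and C4-C7 with a bond order of 1.53. The two bonds that break and form carry C5-O6 with a bond order of 0.46 and C4-C9 with a bond order of 0.35.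

What about distances? Take the carbon-oxygen bond. The reactant has a C5-O6 separation of 1.43 Å at the path's reactant end, and the saddle point has C5-O6 at 1.88 Å at the saddle point. The forecast of 2.00 Å for C5-O6 was 0.12 Å too long.

Last comes the new carbon-carbon bond. The product has C4-C9 of length 1.54 Å at the end of the path, and the saddle point has C4-C9 measuring 2.19 Å at the saddle. The forecast of 2.32 Å for C4-C9 lay 0.13 Å too long. The potential was built to copy ωB97M-V in def2-TZVPD. One shift fitted to DFT on related steps lowered the energy of the saddle point by three tenths of a kcal/mol.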